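For `COC(=O)[c:6]1[n:8][n:7][cH:1][n:4][n:10]1.c1cncc([C:3]#[CH:5])c1>>COC(=O)[C@@:6]12[N:8]=[N:7][C@@H:1]([N:4]=[N:10]1)[C:3](c1cccnc1)=[CH:5]2`, the bonds to be made are C6-C5 and C1-C3. The step drawn here, read from left to right, is a Diels-Alder reaction of an azine with an alkyne. The azine is a tetrazine, a six-membered ring with the sequence C6, N8, N7, C1, N4, N10: its two carbon atoms stand opposite each other, with a pair of nitrogen atoms between them on each side. C6 carries a methyl ester group and C1 carries hydrogen. The alkyne has a terminal carbon, C5, bearing hydrogen, and an inner carbon, C3, bearing a pyridine ring through the ring carbon meta to the pyridine nitrogen. As drawn, the ester-bearing carbon of the azine is joined to the terminal alkyne carbon, and the hydrogen-bearing carbon of the azine to the pyridine-bearing alkyne carbon. Within the azine ring, C6-N10, C6-N8, N4-C1 and N7-C1 each drop to a single bond, while N10-N4 and N8-N7 each rise to a double bond. C5-C3 drops from a triple bond to a double bond. New in the product is a bicyclic skeleton: C6 and C1 are bridgeheads, linked by three bridges of two atoms each. C6 now bears the ester carbon, N8, N10 and C5; C1 bears hydrogen, N7, N4 and C3. On geometries from B3LYP-D3(BJ)/def2-SVP throughout: electronic energies in the gas phase, with barriers from the separated molecules. From B3LYP-D3(BJ)/def2-SVP to B3LYP-D3(BJ)/def2-TZVP this step's barrier goes from 10.6 kcal/mol to 13.3 kcal/mol: by +2.7 kcal/mol. In its class 182 steps are computed alike, median move +3.0 kcal/mol; eight of ten moves range from +2.5 kcal/mol to +4.0 kcal/mol: this step lies inside that span. The B3LYP-D3(BJ)/def2-TZVP barrier of a next step computed alike is estimated from its B3LYP-D3(BJ)/def2-SVP barrier by adding the class's median, and 1.0 kcal/mol is the allowance: no fewer than eight of ten counted steps lay within the allowance. If nothing is added, this step's barrier at B3LYP-D3(BJ)/def2-SVP is 2.7 kcal/mol off the one at B3LYP-D3(BJ)/def2-TZVP; the sum comes to 13.6 kcal/mol with the median, 0.3 kcal/mol away: within the allowance. The 182 steps counted include this step.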